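Start with the groups around the reacting atoms in this step: `CNC(=O)[c:9]1cc[c:3]([O:11][CH2:8]/[CH:5]=[CH:2]/C)[cH:1][cH:6]1>>CNC(=O)[C:9]1=[CH:6][C@@H:1]([C@@H:2](C)[CH:5]=[CH2:8])[C:3](=[O:11])C=C1`. What do you see on the left? O11 links the ring carbon C3 to the methylene carbon C8, C8 is joined to C5, and C5 is double-bonded to C2, which carries a methyl group. C1 is the ring carbon next to C3, and it bears one hydrogen. The methylamide group sits on C9, and C9 is joined to C6, the other ring neighbour of C1.

Which bonds must change? C1-C2 forms and O11-C8 breaks. In the same step, C3-O11 rises to a double bond, C8-C5 rises to a double bond and C5-C2 drops to a single bond. The step drawn here, read from left to right, is a Claisen-type [3,3]-sigmatropic rearrangement of an allyl vinyl or allyl aryl ether, sulfide or amine.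

The transition state here is a boat. The forecaster expected the boat to lie above the chair alternative. The forecaster reasoned that a boat would suffer from eclipsing and from poorer overlap at the new bond. The methyl group on C2 should stiffen the transition state. The amide on C9 should make the ring a less willing nucleophile at C1.

What about the energy of the product? The forecaster reasoned that the bonds lost and the bonds gained would leave the product close to the reactant. It expected the move to a terminal alkene to cost a little. The forecaster concluded that the product should lie slightly uphill.

So how high is the climb? The setting, unless another is named: electronic energy, ωB97M-V/def2-TZVP//B3LYP-D3(BJ)/def2-SVP, the gas phase, with a barrier measured from the reactant at its lowest located minimum. The calculation arrives at a barrier that comes to 42.5 kcal/mol above the reactant at its lowest located minimum, in electronic energy at ωB97M-V/def2-TZVP//B3LYP-D3(BJ)/def2-SVP in the gas phase. On this climb, the blind forecast of 37.0 kcal/mol for the barrier in electronic energy above the reactant at its lowest located minimum at ωB97M-V/def2-TZVP//B3LYP-D3(BJ)/def2-SVP in the gas phase turned out 5.5 kcal/mol too low.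

Now change the kind of energy, one step at a time. With zero-point energy you have a barrier that comes to 40.5 kcal/mol above the reactant at its lowest located minimum, in electronic energy with zero-point energy at ωB97M-V/def2-TZVP//B3LYP-D3(BJ)/def2-SVP in the gas phase. Enthalpy gives a barrier that comes to 40.4 kcal/mol above the reactant at its lowest located minimum, in enthalpy at ωB97M-V/def2-TZVP//B3LYP-D3(BJ)/def2-SVP in the gas phase. Next comes a barrier that comes to 41.5 kcal/mol above the reactant at its lowest located minimum, in free energy (harmonic, 1 atm) at ωB97M-V/def2-TZVP//B3LYP-D3(BJ)/def2-SVP in the gas phase. The low modes bring a barrier that comes to 41.1 kcal/mol above the reactant at its lowest located minimum, in free energy (low modes after Grimme, 1 atm) at ωB97M-V/def2-TZVP//B3LYP-D3(BJ)/def2-SVP in the gas phase.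

And the standard state? It fixes the pressure or concentration at which each dissolved species is counted in a free energy. Here you find a barrier that comes to 41.5 kcal/mol above the reactant at its lowest located minimum, in free energy (harmonic, 1 M) at ωB97M-V/def2-TZVP//B3LYP-D3(BJ)/def2-SVP in the gas phase. With the low modes you find a barrier that comes to 41.1 kcal/mol above the reactant at its lowest located minimum, in free energy (low modes after Grimme, 1 M) at ωB97M-V/def2-TZVP//B3LYP-D3(BJ)/def2-SVP in the gas phase.

What if you keep the geometries and change the level? With the saddle point and the minima on both sides kept as optimised at B3LYP-D3(BJ)/def2-SVP, the barrier in electronic energy above the reactant at its lowest located minimum in the gas phase comes to 35.6 kcal/mol at B3LYP-D3(BJ)/def2-SVP, 41.9 kcal/mol at M06-2X/6-311+G(d,p), 44.0 kcal/mol at M06-2X/def2-TZVP, 40.0 kcal/mol at PBE0-D3(BJ)/def2-SVP and 42.5 kcal/mol at ωB97M-V/def2-TZVP. Go through them in turn. In electronic energy in the gas phase, the change from B3LYP-D3(BJ)/def2-SVP to PBE0-D3(BJ)/def2-SVP//B3LYP-D3(BJ)/def2-SVP raises the barrier, counted from the reactant at its lowest located minimum, by 4.4 kcal/mol. Next, in electronic energy in the gas phase, the change from B3LYP-D3(BJ)/def2-SVP to M06-2X/6-311+G(d,p)//B3LYP-D3(BJ)/def2-SVP raises the barrier, counted from the reactant at its lowest located minimum, by 6.3 kcal/mol. Finally, in electronic energy in the gas phase, the change from B3LYP-D3(BJ)/def2-SVP to M06-2X/def2-TZVP//B3LYP-D3(BJ)/def2-SVP raises the barrier, counted from the reactant at its lowest located minimum, by 8.4 kcal/mol.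

Where does the step lead? The path ends with a reaction energy that comes to 13.3 kcal/mol between the minima at the two ends of the path, in electronic energy at ωB97M-V/def2-TZVP//B3LYP-D3(BJ)/def2-SVP in the gas phase. The calculation also has a reaction energy that comes to 15.3 kcal/mol between the minima at the two ends of the path, in electronic energy at B3LYP-D3(BJ)/def2-SVP in the gas phase. Another count yields a reaction energy that comes to 11.8 kcal/mol between the reactant and the product, each at its lowest located minimum, in electronic energy at ωB97M-V/def2-TZVP//B3LYP-D3(BJ)/def2-SVP in the gas phase. The blind forecast of 1.5 kcal/mol for the reaction energy in electronic energy between the reactant and the product, each at its lowest located minimum at ωB97M-V/def2-TZVP//B3LYP-D3(BJ)/def2-SVP in the gas phase turned out 10.3 kcal/mol too low.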